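Notes to self, starting with the drawing. The dipole is `C[N+:4](=[CH2:8])[N-:3]C(=O)C(F)(F)F`: N4 carries a methyl group and a double bond to the methylene end C8, and N3 carries the trifluoroacetyl group. In the methyl member the alkene is `C/[CH:5]=[CH:9]/C`, with one methyl group on C5 and one on C9. The whole step as drawn is `C[N+:4](=[CH2:8])[N-:3]C(=O)C(F)(F)F.C/[CH:5]=[CH:9]/C>>C[N:4]1[CH2:8][C@H:5](C)[C@@H:9](C)[N:3]1C(=O)C(F)(F)F`. C8-C5 forms. N3-C9 forms. C8-N4 drops to a single bond, and C5-C9 drops to a single bond.

The methylsulfonyl member keeps that dipole and takes the alkene `CS(=O)(=O)/[CH:5]=[CH:9]/C`. One group differs: the methyl group on C5 is swapped for a methylsulfonyl group, and C9 keeps its methyl group. The change therefore sits directly on an atom that gains a bond.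

The forecaster reasoned that the methyl partner would have a high empty orbital and no polarization to guide the approach. Both bonds would then have to form together, at a cost. The forecaster expected the sulfonyl group to pull the empty orbital down and to polarize the alkene. It reasoned that the trifluoroacetyl group would temper that acceleration without cancelling it. The forecaster concluded that the sulfonyl alkene would have the clearly lower barrier.

The setting, unless another is named: electronic energy, ωB97M-V/def2-TZVP//B3LYP-D3(BJ)/def2-SVP, the gas phase, with a barrier measured from the separated molecules. The blind forecast that the methylsulfonyl member would have the lower barrier holds: the barrier in electronic energy above the separated molecules at ωB97M-V/def2-TZVP//B3LYP-D3(BJ)/def2-SVP in the gas phase for the methyl member, 11.0 kcal/mol, is higher than that for the methylsulfonyl member, 7.3 kcal/mol. The size of the gap: the blind forecast of 4.0 kcal/mol for the gap by which the methylsulfonyl member would lie below the other, both barriers taken in electronic energy above the separated molecules at ωB97M-V/def2-TZVP//B3LYP-D3(BJ)/def2-SVP in the gas phase, came out 0.3 kcal/mol too large, which counts as a hit. In the calculation, the barrier in electronic energy above the separated molecules at ωB97M-V/def2-TZVP//B3LYP-D3(BJ)/def2-SVP in the gas phase of the methylsulfonyl member lies 3.7 kcal/mol below that of the methyl member.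

Now the transition states, where the methylsulfonyl member has the exo shape. Bond orders are Wiberg bond orders in the IAO basis and charges are IAO charges, at B3LYP-D3(BJ)/def2-SVP. The transition state is early in both members. C5 carries the change, and C8-C5 is the bond to ask about next, with N3-C9 beside it. At the transition state of the methyl member, N3-C9 is less advanced than C8-C5, and C8-C5 and N3-C9 are about equally far along at the transition state of the methylsulfonyl member. On how evenly the bonds change, the synchronicity at the transition state of the methylsulfonyl member, 0.94, is larger than that at the transition state of the methyl member, 0.63. The forecaster expected both bonds to form together in the methyl member, but they form less evenly than that. Across the pair, the two members are about the same in the mean share of their change in bond order that the two forming bonds have made, the charge on N3 and the charge on C9, all at the transition state.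

That leaves the two carbons at the ends of C8-C5. The charge on C5 at the transition state of the methyl member, -0.15 e, is more positive than that at the transition state of the methylsulfonyl member, -0.44 e. At the other end, the charge on C8 at the transition state of the methylsulfonyl member, -0.13 e, is more positive than that at the transition state of the methyl member, -0.16 e.

The step ends in the ring product, and the reaction energy in electronic energy between the separate, relaxed molecules of the two sides at ωB97M-V/def2-TZVP//B3LYP-D3(BJ)/def2-SVP in the gas phase for the methylsulfonyl member, -44.1 kcal/mol, is higher than that for the methyl member, -47.8 kcal/mol. One more look at the barriers: the barrier in electronic energy above the separated molecules at B3LYP-D3(BJ)/def2-SVP in the gas phase for the methylsulfonyl member, -0.6 kcal/mol, is lower than that for the methyl member, 5.0 kcal/mol.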